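`C=C/[CH:3]=[C:6](c1ccc(C#N)cc1)\[CH:1]=[CH:2]/[CH3:4]`

A: Two bonds at H4 have to change in `C=C/[CH:3]=[C:6](c1ccc(C#N)cc1)\[CH:1]=[CH:2]/[CH3:4]>>C=C[CH2:3]/[C:6](c1ccc(C#N)cc1)=[CH:1]\[CH:2]=[CH2:4]`. H4-C3 forms. H4-C4 breaks.

B: And the carbon chain between those two ends?

A: C4-C2 rises to a double bond, C1-C6 rises to a double bond, C2-C1 drops to a single bond and C6-C3 drops to a single bond. C4 starts as a methyl carbon and ends as a methylene end. C3 carries one hydrogen on the left side and two on the right. The benzene ring with its cyano group stays on C6 on both sides.

B: What do you call the step as drawn?

A: As drawn, from left to right, this step is a [1,5]-sigmatropic hydrogen shift.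

B: Then what is open? How high is the saddle point of this step, how far does that number differ from one level to another, and what happens to the reaction energy?

A: The saddle point and the minima on both sides were optimised at B3LYP-D3(BJ)/def2-SVP in gas phase. Every other level here is a single point on those geometries.

B: Settle the terms, then give me the starting values.

A: What follows is electronic energy at B3LYP-D3(BJ)/def2-SVP in the gas phase wherever nothing else is named, with each barrier counted from the reactant at its lowest located minimum. The step carries a barrier in electronic energy above the reactant at its lowest located minimum at B3LYP-D3(BJ)/def2-SVP in the gas phase that comes to 37.7 kcal/mol. Between its two sides the calculation has a reaction energy in electronic energy between the separate, relaxed molecules of the two sides at B3LYP-D3(BJ)/def2-SVP in the gas phase that comes to 5.7 kcal/mol.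

B: What does the dispersion term do to the barrier?

A: At B3LYP-D3(BJ)/def2-SVP, in electronic energy, the D3(BJ) dispersion term lowers the barrier, counted from the reactant at its lowest located minimum, by 1.4 kcal/mol.

B: Which level keeps the basis set of the geometry and leaves that term out?

A: That one is B3LYP/def2-SVP, and the step there carries a barrier in electronic energy above the reactant at its lowest located minimum at B3LYP/def2-SVP//B3LYP-D3(BJ)/def2-SVP in the gas phase that comes to 39.1 kcal/mol. For the two sides the calculation has a reaction energy in electronic energy between the separate, relaxed molecules of the two sides at B3LYP/def2-SVP//B3LYP-D3(BJ)/def2-SVP in the gas phase that comes to 5.0 kcal/mol.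

B: Three levels remain, and they share a second basis set. Take them one after another, with M06-2X/def2-TZVP at the start.

A: Here comes a barrier in electronic energy above the reactant at its lowest located minimum at M06-2X/def2-TZVP//B3LYP-D3(BJ)/def2-SVP in the gas phase that comes to 41.0 kcal/mol. Beside it stands a reaction energy in electronic energy between the separate, relaxed molecules of the two sides at M06-2X/def2-TZVP//B3LYP-D3(BJ)/def2-SVP in the gas phase that comes to 4.9 kcal/mol.

B: What is the shift against the geometry's own level?

A: In electronic energy in the gas phase, the change from B3LYP-D3(BJ)/def2-SVP to M06-2X/def2-TZVP//B3LYP-D3(BJ)/def2-SVP raises the barrier, counted from the reactant at its lowest located minimum, by 3.2 kcal/mol.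

B: Next, ωB97X-D/def2-TZVP: what does the step carry there, and what is the shift?

A: The calculation has a barrier in electronic energy above the reactant at its lowest located minimum at ωB97X-D/def2-TZVP//B3LYP-D3(BJ)/def2-SVP in the gas phase that comes to 40.6 kcal/mol. Between the two sides stands a reaction energy in electronic energy between the separate, relaxed molecules of the two sides at ωB97X-D/def2-TZVP//B3LYP-D3(BJ)/def2-SVP in the gas phase that comes to 4.6 kcal/mol. In electronic energy in the gas phase, the change from B3LYP-D3(BJ)/def2-SVP to ωB97X-D/def2-TZVP//B3LYP-D3(BJ)/def2-SVP raises the barrier, counted from the reactant at its lowest located minimum, by 2.8 kcal/mol.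

B: And the third one, PBE0-D3(BJ)/def2-TZVP?

A: The step carries a barrier in electronic energy above the reactant at its lowest located minimum at PBE0-D3(BJ)/def2-TZVP//B3LYP-D3(BJ)/def2-SVP in the gas phase that comes to 36.7 kcal/mol. For its two sides the calculation has a reaction energy in electronic energy between the separate, relaxed molecules of the two sides at PBE0-D3(BJ)/def2-TZVP//B3LYP-D3(BJ)/def2-SVP in the gas phase that comes to 5.4 kcal/mol.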